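Which bonds have to be made and which broken in `C/[N+:1]([CH2-:6])=[CH:2]/[C:5](C)=O.C[CH:8]=[CH2:4]>>C[N:1]1[CH2:6][CH2:4][C@H:8](C)[C@H:2]1[C:5](C)=O`? C2-C8 and C6-C4 are the two to make, and none is drawn as broken.

The step drawn here, read from left to right, is a 1,3-dipolar cycloaddition of an azomethine ylide to an alkene.

What is each molecule? The ylide is a chain of three atoms, C6, N1 and C2. C6 is a methylene end with a formal negative charge. N1 carries the formal positive charge, a methyl group and a double bond to C2. C2 bears one hydrogen and an acetyl group, with C5 as its carbonyl carbon. The alkene is propene: C8 bears a methyl group and one hydrogen, and C4 is its methylene end.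

Which end of the alkene bonds to which end of the ylide? C2, the carbon with the acetyl group, bonds to C8, the carbon with the methyl group. C6 bonds to C4, so the two methylene ends are joined. C8-C4 drops to a single bond.

What is new in the product `C[C:5](=O)[C@@H:2]1[C@@H:8](C)[CH2:4][CH2:6][N:1]1C`? A five-membered ring closes through the two new bonds, and N1 stands in it with three single bonds and no formal charge. C2 and C8 are neighbouring stereocentres, and C6 and C4 are neighbouring methylene groups.

In this class two molecules meet at the saddle point; level, geometries and harmonic frequencies: B3LYP-D3(BJ)/def2-SVP; ideal gases, 298.15 K, 1 atm each; barriers count from the separated molecules. Three terms lead from the electronic barrier to the free energy of activation: zero-point energy, thermal enthalpy, and minus the temperature times the entropy, each as a change. This step's barrier: 2.7 kcal/mol in electronic energy, 16.9 kcal/mol in free energy; the correction is +14.2 kcal/mol. +13.3 kcal/mol is the entropy term by itself: where two molecules moved and turned freely, one unit does so at the saddle point, and the rest has become vibration. Over 170 counted steps of the class: a median correction of +14.3 kcal/mol, +13.3 kcal/mol to +15.2 kcal/mol for four in five; this step's correction lies inside that range. Adding 14.3 kcal/mol to the electronic barrier of each of these steps gave the one in free energy to within 1.0 kcal/mol in at least four cases in five: the margin to keep. For this step the sum is 17.0 kcal/mol, the computed barrier 16.9 kcal/mol: a gap of 0.1 kcal/mol, inside the margin.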